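On the left of `Fc1cccc([C:6]2=[CH:2][C@@H:8]([B:3]3OCCO3)[CH:9]=[CH:1]2)c1>>Fc1cccc([C:6]2=[CH:1][C@H:9]([B:3]3OCCO3)[CH:8]=[CH:2]2)c1`, the boron atom B3 stands on C8, which also carries one hydrogen. B3 bears two oxygen atoms, and a two-carbon bridge ties these to each other. One neighbour of C8 is C9, which carries one hydrogen and is doubly bonded to C1. The other neighbour is C2, doubly bonded to C6. C6 bears the aryl group with its fluorine, and C1 is singly bonded to C6. On the right of the drawing, B3 stands on C9, C8 is doubly bonded to C2, and C1 is doubly bonded to C6. B3-C9 forms and B3-C8 breaks. C8-C2 rises to a double bond, and so does C1-C6. C9-C1 drops to a single bond, and so does C6-C2.

As drawn, from left to right, this step is a [1,5]-sigmatropic shift of a boryl group around a cyclopentadiene ring. The two sides of this step are mirror images of one molecule, which a drawing without stereo marks does not show: the step is degenerate.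

The forecaster reasoned that the two ends of the step should sit at the same energy. It reasoned that the saddle point should be mirror-symmetric with boron bridging C8 and C9. The forecaster concluded that the transition state would be central and that the two bonds would change together. The forecaster argued that one bond made, one bond broken and no intermediate would give a path in one stage. For the height, the forecaster reasoned that the oxygens on boron would lower its Lewis acidity and push the barrier up. The forecaster thought that an easy geometry and a mild stabilization from the aryl group should weigh against that.

The setting, unless another is named: electronic energy, B3LYP-D3(BJ)/def2-SVP, the gas phase, with a barrier measured from the minimum at the reactant end of the path. The bond orders are of Wiberg's kind, in the IAO basis and the charges are IAO charges.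

The atoms to watch are B3, C8 and C9. 25% into the stretch of the path in which the bonds change, the electronic energy at B3LYP-D3(BJ)/def2-SVP in the gas phase stands at 7.3 kcal/mol above the minimum at the reactant end of the path; B3-C9 is 2.10 Å long (bond order 0.17), B3-C8 is 1.61 Å long (0.80).

Where does the transition state lie? 50% of the stretch of the path in which the bonds change lies before the transition state. The blind forecast that the transition state would be central holds: early or late is judged here by the bond orders: on average the two forming and breaking bonds have come 49% of their way at the transition state (early under 40%, late over 60%), which makes it central; the place on the way, in per cent of the stretch, is a second measure.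

How high is the saddle point? The calculation gives a 13.5 kcal/mol barrier at ωB97M-V/def2-TZVP//B3LYP-D3(BJ)/def2-SVP in the gas phase, in electronic energy, above the minimum at the reactant end of the path. Beside it stands a 13.4 kcal/mol barrier at B3LYP-D3(BJ)/def2-SVP in the gas phase, in electronic energy, above the minimum at the reactant end of the path. The blind forecast of 26.0 kcal/mol for the barrier in electronic energy above the minimum at the reactant end of the path at B3LYP-D3(BJ)/def2-SVP in the gas phase came out 12.6 kcal/mol too high.

Do the two bonds change together or one after the other? B3-C9 reaches half of its change at 48% of the stretch of the path in which the bonds change, and B3-C8 reaches half of its change at 52% of that stretch. The blind forecast that the two bonds would change together along the path is left without a verdict here.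

On the shape of the path, the forecast that the path would run in one stage holds: the path runs in one stage.

On the product side of the saddle point, the bonds to read are again B3-C9 and B3-C8. 74% into the stretch of the path in which the bonds change, the electronic energy at B3LYP-D3(BJ)/def2-SVP in the gas phase stands at 7.3 kcal/mol above the minimum at the reactant end of the path; B3-C9 is 1.61 Å long (bond order 0.80), B3-C8 is 2.08 Å long (0.18).

From the point at 74% of that stretch the energy has 7.2 kcal/mol yet to fall to the minimum at the product end of the path. The whole step comes with a 0.1 kcal/mol reaction energy at B3LYP-D3(BJ)/def2-SVP in the gas phase, in electronic energy, between the minima at the two ends of the path.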